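Bonds to account for in `COB(OC)[C:7]1=[CH:2][C@@H:11]2[C:8](C(F)(F)F)=[CH:4][C@H:6]1[C:9](=O)[O:10]2>>O=[C:9]=[O:10].COB(OC)[c:7]1[cH:6][cH:4][c:8](C(F)(F)F)[cH:11][cH:2]1`: C6-C9 and C11-O10 are the two that break, and none is drawn as forming. The step drawn here, read from left to right, is a retro-Diels-Alder loss of carbon dioxide from the bicyclic adduct of a 2-pyrone and an alkyne.

The reactant `COB(OC)[C:7]1=[CH:2][C@H:11]2[O:10][C:9](=O)[C@@H:6]1[CH:4]=[C:8]2C(F)(F)F` is a bicycle with two bridgehead carbons, C6 and C11, each bearing one hydrogen. Three two-atom bridges join them. One bridge is C7 and C2, with C7-C2 drawn as a double bond; C7 stands next to C6 and carries a boron atom with two methoxy groups, while C2 bears one hydrogen. The second bridge is C4 and C8, with C4-C8 also drawn double; C8 stands next to C11 and carries the trifluoromethyl group, while C4 bears one hydrogen. The third bridge is the lactone: C9 is its carbonyl carbon, attached to C6, and O10 is its ring oxygen, attached to C11.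

The lactone bridge leaves as `O=[C:9]=[O:10]`, in which O10-C9 rises to a double bond and C9 now bears two doubly bonded oxygens. The six carbons left behind, C6, C7, C2, C11, C8 and C4, make up the new benzene ring of `COB(OC)[c:7]1[cH:6][cH:4][c:8](C(F)(F)F)[cH:11][cH:2]1`, with the boron atom and the trifluoromethyl group para to each other. C6 and C11 now each bear a hydrogen and two ring neighbours.

Electronic energies in the gas phase, barriers from the reactant at its lowest located minimum; both levels on geometries from B3LYP-D3(BJ)/def2-SVP. Between B3LYP/def2-SVP and B3LYP-D3(BJ)/def2-SVP this step's barrier moves by -0.4 kcal/mol: from 16.7 kcal/mol to 16.3 kcal/mol. Among the 357 steps of its class computed alike the median move is -0.4 kcal/mol; between -0.7 kcal/mol and -0.1 kcal/mol lie eight of ten: this step lies inside that span. What carries over to a next step computed alike is the barrier at B3LYP/def2-SVP plus the class's median, with an allowance of 0.3 kcal/mol, as an estimate of the barrier at B3LYP-D3(BJ)/def2-SVP: the sum lay that near in eight of ten or more of the steps counted. This step itself: 16.7 kcal/mol at B3LYP/def2-SVP against 16.3 kcal/mol at B3LYP-D3(BJ)/def2-SVP, 0.4 kcal/mol apart; with the median added 16.3 kcal/mol, 0.0 kcal/mol apart: within the allowance. The 357 steps counted include this step.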